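Bonds to make and to change in `C/[C:7](O)=[C:1](\C)N[C:6](N)=[O:9]>>C[C:7]1(O)[O:9][C:6]2(N)N[C:1]21C`: C6-C1, C7-O9, C7-C1 and C6-O9.

In this step, as in every member of its class, a carbon-carbon bond forms, a carbon-oxygen bond forms, a carbon-carbon double bond becomes a single bond and a carbon-oxygen double bond becomes a single bond; the members are steps that start from one molecule, all from a public data set and recomputed here. In the steps of one class the same bonds change and the same ones share an atom; the members have at most 9 non-hydrogen atoms.

The reactant is a urea with an enol on one nitrogen. C7 and C1 are the two alkene carbons: C7 bears a methyl group and a hydroxyl group, and C1 bears a methyl group and the linking urea nitrogen. C6 is the urea carbonyl carbon, with O9 as its oxygen, the linking nitrogen on one side and a free amino group on the other. That nitrogen stands between C1 and C6, so those two carbons are separated by one atom in the reactant. C6-C1 forms, joining the alkene carbon that carries the nitrogen to the carbonyl carbon. C7-O9 forms, joining the alkene carbon that carries the hydroxyl group to the carbonyl oxygen. C7-C1 drops to a single bond, and C6-O9 drops to a single bond. At the saddle point the reacting atoms C6, C1, C7 and O9 form a ring of four atoms.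

The product has two fused rings sharing C6-C1: a three-membered ring of C6, C1 and the nitrogen, and a four-membered ring of C6, C1, C7 and O9. C6 now bears O9, C1, the amino group and the ring nitrogen; C7 bears O9, C1, the methyl group and the hydroxyl group; C1 bears C6, C7, the ring nitrogen and its methyl group.

In this class one molecule passes through the saddle point; its barriers here are measured from the minimum at the reactant end of the path, at B3LYP-D3(BJ)/def2-SVP, gas phase, on that level's own geometries and harmonic frequencies. The energy that vibrations keep at absolute zero, the zero-point energy, differs between starting point and saddle point: that difference is added to the electronic barrier. For this step the calculation gives 82.6 kcal/mol in electronic energy and 80.6 kcal/mol with zero-point energy: its correction is -2.0 kcal/mol. -1.6 kcal/mol is the median correction over 107 of the class's steps, and -2.5 kcal/mol to -1.0 kcal/mol holds four in five of them; the step told here lies inside that range. To estimate a further step of this class, take 1.6 kcal/mol off its electronic barrier and expect to be within 0.9 kcal/mol, as for at least four in five counted steps. Tried on this step: 82.6 kcal/mol with 1.6 kcal/mol taken off comes to 81.0 kcal/mol; the calculation gives 80.6 kcal/mol: 0.4 kcal/mol off, inside the margin.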